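Which bonds have to be made and which have to be broken can be read from the atom labels of the reaction as drawn: `C[C:9](=[CH2:2])[C:7](c1ccc([N+](=O)[O-])cc1)=[N+:1]=[N-:6]>>C[C:9]1=[C:7](c2ccc([N+](=O)[O-])cc2)[N:1]=[N:6][CH2:2]1`. The step drawn here, read from left to right, is a 1,5-electrocyclisation of a vinyldiazo compound to a 3H-pyrazole. The reactant, `C[C:9](=[CH2:2])[C:7](c1ccc([N+](=O)[O-])cc1)=[N+:1]=[N-:6]`, has an open chain of five atoms in the order C2, C9, C7, N1, N6. C2 is a methylene end with two hydrogens, doubly bonded to C9. C9 carries a methyl group and is singly bonded to C7. C7 carries a phenyl ring with a nitro group in the para position, and it also carries the diazo group, whose inner nitrogen N1 bears a formal positive charge and whose terminal nitrogen N6 bears a formal negative charge. N6 has no hydrogen and no substituent. The product, `C[C:9]1=[C:7](c2ccc([N+](=O)[O-])cc2)[N:1]=[N:6][CH2:2]1`, contains a five-membered ring with two adjacent nitrogen atoms. One bond is new, C2-N6, and it closes that ring by joining the methylene end to the terminal nitrogen. No pair of bonded atoms comes apart in the drawing, and what disappears is double bonds at two places. C2-C9 drops to a single bond, and the carbon-nitrogen double bond of the diazo group is drawn single in the product. C9-C7 rises to a double bond, which lies in the ring next to the nitrogen atoms. The formal charges on N1 and N6 are absent from the product, and each of these two nitrogen atoms has two ring neighbours there. C2 is the one ring atom that has hydrogens, and it is bonded to C9 and N6 by single bonds alone. The energies are electronic, in the gas phase; the geometries come from B3LYP-D3(BJ)/def2-SVP and stay the same at both levels; by reaction energy is meant the difference between the reactant and the product, each at its lowest located minimum. The reaction energy of this step is -12.1 kcal/mol at M06-2X/def2-TZVP, -16.0 kcal/mol at ωB97M-V/def2-TZVP; the shift is -3.9 kcal/mol. Over 97 counted steps of this class, the median shift is -3.8 kcal/mol, with eight of ten between -4.5 kcal/mol and -3.5 kcal/mol; this step, one of those counted, lies inside that span. As to a further step of the class, take 3.8 kcal/mol off the value at M06-2X/def2-TZVP, and the result estimates its reaction energy at ωB97M-V/def2-TZVP, allowing 0.7 kcal/mol, that span's farthest reach from its median; the margin is on the shift between the two levels alone, not on how accurate either level is. Applied to this step, the rule turns -12.1 kcal/mol into -15.9 kcal/mol (less 3.8 kcal/mol); the value computed at ωB97M-V/def2-TZVP is -16.0 kcal/mol, 0.1 kcal/mol away, inside the margin.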